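`[CoH:6]<-1(<-[P:1](C)(C)C)(<-[CH2:4]=[CH:3]1C/N=C(/c1ccccc1)n1c(cc(n1)C(OC)=O)C)(<-[C-]#[O+])<-[C-:5]#[O+]`

The organic partner here is an allyl imine, and it sits side-on on cobalt Co6 through its alkene carbons C3 and C4. The far end of the chain is an imine carbon bearing a phenyl ring and a pyrazole ring, attached through a ring nitrogen, and that pyrazole also carries a methyl group and a methyl ester. None of those nitrogens is bonded to Co6 in the drawing, and the whole imine end simply hangs off the chain. Here is the step as it goes into my notes: `[CoH:6]<-1(<-[P:1](C)(C)C)(<-[CH2:4]=[CH:3]1C/N=C(/c1ccccc1)n1c(cc(n1)C(OC)=O)C)(<-[C-]#[O+])<-[C-:5]#[O+]>>[Co:6]([C@H:3]([CH3:4])C/N=C(\n1nc(C(=O)OC)cc1C)c1ccccc1)(<-[C-:5]#[O+])(<-[P:1](C)(C)C)<-[C-]#[O+]`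

Arrows mark ligand atoms that lend electrons to the metal, and neighbouring carbons with arrows are held side-on as one unit. In the start form H6 is a hydride bonded directly to Co6, and the alkene shares the same metal. At the start Co6 bears trimethylphosphine and two carbon monoxide ligands. What happens here is an insertion of an alkene into a cobalt-hydrogen bond that gives the branched alkyl. In the end form C3 is a stereocentre bonded to Co6, C4 is a methyl group carrying the former H6, and the phosphine and both carbonyls are still on cobalt. A neural network potential named OrbMol v2 gave both energies and geometries; OrbMol v2 was fitted to ωB97M-V/def2-TZVPD, and a small network taught at this level on like steps corrected energies and geometries alike. The atoms to watch are H6, C3 and C4, with the phosphine phosphorus P1 and the carbonyl carbon C5 as bystanders worth a glance. C4-H6 forms while Co6-H6 and Co6-C4 turn into an agostic contact.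

The drawing leaves a few things open, and I want them settled before any lengths. What spin does the complex carry? All three points were calculated with paired spins, as a singlet. How does the alkene sit against the hydride? At the start the alkene lies across the line from Co6 to H6, and at the transition state it is still partly turned. Where does the phosphine stand? At the start P1 stands beside H6 on Co6, and at the end it still stands beside H6. Does the drawn end tell everything about H6? At the end H6 and C4 are held by Co6 in an agostic contact that is not drawn. Were other arrangements around the metal tried? Forms with the ligands rearranged were not computed. And other sites on the molecule? No other reactive group of the molecule was tried.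

Now the shape at the three points, starting with the travelling hydrogen. Co6-H6 moves from 1.47 Å in the reactant form to 1.48 Å at the transition state and to 1.76 Å in the product form. C4-H6 is 1.64 Å at the transition state and 1.16 Å in the product form. Co6-C4 passes from 2.04 Å through 2.08 Å at the transition state to 2.21 Å. The alkene carbons come next. At the transition state C3-C4 reads 1.41 Å; it is 1.40 Å in the reactant form and 1.50 Å in the product form. Co6-C3 passes from 2.03 Å in the transition state to 1.95 Å in the product form. Two last readings complete the picture. The angle C3-Co6-H6 is 85° in the transition structure. Co6-C5 is 1.77 Å at the transition state, against 1.80 Å in the reactant form and 1.75 Å in the product form.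

Then the energies. Gas-phase electronic energy is meant, counted from the starting form. Climbing from there, the step passes a saddle point 12.3 kcal/mol above the start. The path was followed from a single initial conformer. The end lies 1.1 kcal/mol above the start, and the same profile gives 11.2 kcal/mol for the reverse step. The electronic energies include no zero-point energy, and a hydrogen moves in this step. Only this one step of the cycle was computed. The drawing fixed which carbon ends on cobalt, and the calculation did not choose it.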